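In `c1ccc([N+:7](=[CH2:8])[O-:1])cc1.Clc1cccc([C:5]#[CH:4])c1>>Clc1cccc([C:5]2=[CH:4][CH2:8][N:7](c3ccccc3)[O:1]2)c1`, the left-hand molecule carries a phenyl ring on N7, which holds a formal positive charge; O1 sits on N7 with a formal negative charge, and C8 is a methylene end doubly bonded to N7. The right-hand molecule is a terminal alkyne: C4 bears one hydrogen, and C5 bears a phenyl ring with chlorine in the meta position. Two bonds form: C8-C4 joins the methylene end to the terminal alkyne carbon, and O1-C5 joins the oxygen to the carbon that carries the chlorinated ring. C8-N7 drops to a single bond, and the triple bond C4-C5 is a double bond in the product. The product holds a five-membered ring of O1, N7, C8, C4 and C5, with both aryl groups still in their places on N7 and C5. The step drawn here, read from left to right, is a 1,3-dipolar cycloaddition of a nitrone to an alkyne. The saddle point and the minima on both sides were optimised at B3LYP-D3(BJ)/def2-SVP, and every other level named below is a single point on those geometries. At the saddle point, the reacting atoms form a ring of five atoms. How high does that saddle point stand, what reaction energy belongs to the step, and how far do the two numbers differ from level to level? The setting, unless another is named: electronic energy, B3LYP-D3(BJ)/def2-SVP, the gas phase, with a barrier measured from the separated molecules. The calculation gives a barrier that comes to 3.2 kcal/mol in electronic energy above the separated molecules at B3LYP-D3(BJ)/def2-SVP in the gas phase. With it goes a -55.7 kcal/mol reaction energy in electronic energy between the separate, relaxed molecules of the two sides at B3LYP-D3(BJ)/def2-SVP in the gas phase.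

What barrier does B3LYP/6-31G(d) assign to the saddle point? On those geometries the calculation yields a barrier that comes to 9.8 kcal/mol in electronic energy above the separated molecules at B3LYP/6-31G(d)//B3LYP-D3(BJ)/def2-SVP in the gas phase. Beside that barrier stands a -49.7 kcal/mol reaction energy in electronic energy between the separate, relaxed molecules of the two sides at B3LYP/6-31G(d)//B3LYP-D3(BJ)/def2-SVP in the gas phase. Set against B3LYP-D3(BJ)/def2-SVP, B3LYP/6-31G(d)//B3LYP-D3(BJ)/def2-SVP raises the barrier, counted from the separated molecules, by 6.6 kcal/mol; both barriers are in electronic energy in the gas phase.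

The next name, B3LYP-D3(BJ)/def2-TZVP, differs from the geometry's own level in the basis set alone. On the same geometries the calculation brings a barrier that comes to 7.1 kcal/mol in electronic energy above the separated molecules at B3LYP-D3(BJ)/def2-TZVP//B3LYP-D3(BJ)/def2-SVP in the gas phase. The two sides of the step then show a -47.2 kcal/mol reaction energy in electronic energy between the separate, relaxed molecules of the two sides at B3LYP-D3(BJ)/def2-TZVP//B3LYP-D3(BJ)/def2-SVP in the gas phase. Set against B3LYP-D3(BJ)/def2-SVP, B3LYP-D3(BJ)/def2-TZVP//B3LYP-D3(BJ)/def2-SVP raises the barrier, counted from the separated molecules, by 3.9 kcal/mol; both barriers are in electronic energy in the gas phase.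

Another functional name enters with PBE0-D3(BJ)/def2-SVP, on the basis set of the geometry's own level. On those geometries the result is a barrier that comes to 2.1 kcal/mol in electronic energy above the separated molecules at PBE0-D3(BJ)/def2-SVP//B3LYP-D3(BJ)/def2-SVP in the gas phase. Next to it comes a -63.9 kcal/mol reaction energy in electronic energy between the separate, relaxed molecules of the two sides at PBE0-D3(BJ)/def2-SVP//B3LYP-D3(BJ)/def2-SVP in the gas phase. Set against B3LYP-D3(BJ)/def2-SVP, PBE0-D3(BJ)/def2-SVP//B3LYP-D3(BJ)/def2-SVP lowers the barrier, counted from the separated molecules, by 1.1 kcal/mol; both barriers are in electronic energy in the gas phase.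

PBE0-D3(BJ)/def2-TZVP pairs that functional name with the basis set of B3LYP-D3(BJ)/def2-TZVP. On the same geometries there stands a barrier that comes to 5.4 kcal/mol in electronic energy above the separated molecules at PBE0-D3(BJ)/def2-TZVP//B3LYP-D3(BJ)/def2-SVP in the gas phase. For the whole step there is a -57.0 kcal/mol reaction energy in electronic energy between the separate, relaxed molecules of the two sides at PBE0-D3(BJ)/def2-TZVP//B3LYP-D3(BJ)/def2-SVP in the gas phase. Set against B3LYP-D3(BJ)/def2-SVP, PBE0-D3(BJ)/def2-TZVP//B3LYP-D3(BJ)/def2-SVP raises the barrier, counted from the separated molecules, by 2.2 kcal/mol; both barriers are in electronic energy in the gas phase.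

The series closes with ωB97X-D/def2-SVP, once more on the basis set of the geometry's own level. On those geometries the calculation arrives at a barrier that comes to 6.5 kcal/mol in electronic energy above the separated molecules at ωB97X-D/def2-SVP//B3LYP-D3(BJ)/def2-SVP in the gas phase. Alongside stands a -61.0 kcal/mol reaction energy in electronic energy between the separate, relaxed molecules of the two sides at ωB97X-D/def2-SVP//B3LYP-D3(BJ)/def2-SVP in the gas phase. Set against B3LYP-D3(BJ)/def2-SVP, ωB97X-D/def2-SVP//B3LYP-D3(BJ)/def2-SVP raises the barrier, counted from the separated molecules, by 3.3 kcal/mol; both barriers are in electronic energy in the gas phase.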